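`N#CCC[CH2:9][c:1]1[n:3][o:7][c:2](=O)[o:6]1`

A methylene group, C9, sits on the ring carbon C1 of `N#CCC[CH2:9][c:1]1[n:3][o:7][c:2](=O)[o:6]1`, and two further methylene groups lead from C9 to a cyano group at the end of the chain. The ring holds five atoms: two carbons, one nitrogen and two oxygens. Going round it from C1, the next atoms are N3, O7, C2 and O6, and O6 closes the ring back onto C1. C1 is thus bound to C9, N3 and O6. C2 lies between the two ring oxygens and also carries a carbonyl oxygen outside the ring. The bond from N3 to O7 is the one link in the ring between two atoms that are both not carbon.

The reaction as drawn is `N#CCC[CH2:9][c:1]1[n:3][o:7][c:2](=O)[o:6]1>>N#CCC[CH2:9][N:3]=[C:1]=[O:6].O=[C:2]=[O:7]`. Reading the labels from one side to the other, C2 departs with O7 and its carbonyl oxygen as carbon dioxide, `O=[C:2]=[O:7]`, while C1, N3 and O6 stay with the chain in the isocyanate `N#CCC[CH2:9][N:3]=[C:1]=[O:6]`. C9 is bound to C1 on the left and to N3 on the right: C9-C1 breaks and C9-N3 forms, so the chain passes from carbon to nitrogen. N3-O7 breaks and C2-O6 breaks, and these two cuts separate the unit around C2 from the rest of the ring. C1-O6 rises to a double bond. O7-C2 rises to a double bond. On the right, C1 has two neighbours, N3 and O6, and N3 has two neighbours, C9 and C1. Three bonds break and one forms, all in the same step, with one saddle point between `N#CCCCc1noc(=O)o1` and the two products. The cyano group and the two outer methylene groups keep their bonds on both sides.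

Energies are electronic, at B3LYP-D3(BJ)/def2-SVP; the barrier is counted from the minimum at the reactant end of the path; each number in a solvent rests on single points at the gas-phase geometries and is set against the gas phase; 0.5 kcal/mol or less counts as about the same. For this step the calculation finds a barrier of 38.5 kcal/mol in the gas phase. With the conductor-like model, acetonitrile raises the barrier by 1.4 kcal/mol; toluene raises it by 0.8 kcal/mol. With SMD, acetonitrile raises the barrier by 1.5 kcal/mol; toluene raises it by 0.8 kcal/mol. Which of the two continuum models is used, the conductor-like one or SMD, moves the barrier by no more than 0.5 kcal/mol for either solvent. The charges are IAO charges. The labelled atoms are the methylene carbon C9 and, in the ring of the reactant as drawn, C1, N3, O7, C2 and O6; at them C9-N3 forms, C9-C1, N3-O7 and C2-O6 break, and C1-O6 and O7-C2 rise to double bonds. At the transition state the labelled atoms bear 0.38 e more charge, signs aside, than at the reactant end of the path. Take 100 steps computed alike whose labelled atoms bear over 0.10 e more charge, signs aside, at the transition state: acetonitrile in the conductor-like model lowers the barrier in 64 of them, leaves it about the same in 21 and raises it in 15; this step is among the 15 with the higher barrier; in SMD acetonitrile raises this step's barrier.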